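`CO[C:4]1=[C:7](C(F)(F)F)[CH2:1][C:3](=O)[O:6][CH2:9]1`

On C4 of the ring sits a methoxy group, and on C7 a trifluoromethyl group; these two carbons share the one ring double bond. Next to C7 stands the methylene carbon C1, which links it to the carbonyl carbon C3. Next to C4 stands the methylene carbon C9, which links it to the ring oxygen O6. C3 and O6 are the two ring atoms of the ester group.

How many atoms make up that ring? Counting round from C4 through C7, C1, C3 and O6 to C9 gives six: five carbons and one oxygen. The carbonyl oxygen on C3 stands outside the ring, as do the methoxy group and the trifluoromethyl group.

What does the step make of this ring? As drawn, it is `CO[C:4]1=[C:7](C(F)(F)F)[CH2:1][C:3](=O)[O:6][CH2:9]1>>CO[C:4]([C:7](C(F)(F)F)=[CH2:1])=[CH2:9].O=[C:3]=[O:6]`. The right-hand side holds the open-chain diene `C=C(OC)C(=C)C(F)(F)F` and carbon dioxide, `O=C=O`.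

Which bonds have to break? Two ring bonds break: C1-C3 and C9-O6. They are the two bonds that tie the ester group to the methylene carbons. C3 and O6 leave with the carbonyl oxygen as carbon dioxide, and in that molecule O6-C3 rises to a double bond.

What becomes of the four carbons left behind? C1, C7, C4 and C9 stay joined as a chain. C1-C7 rises to a double bond, C4-C9 rises to a double bond, and C7-C4 drops to a single bond. The methoxy group stays on C4 and the trifluoromethyl group stays on C7. C1 and C9 keep their two hydrogens each and become the two methylene ends of the diene.

How high is the saddle point of this step?

No structure was relaxed in a solvent: each number there rests on single points at the gas-phase geometries and is set against the gas phase; energies are electronic, at B3LYP-D3(BJ)/def2-SVP, the barrier counted from the minimum at the reactant end of the path; 0.5 kcal/mol or less counts as about the same. The calculation finds a barrier of 43.0 kcal/mol in the gas phase.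

The conductor-like model lowers the barrier by 1.5 kcal/mol in acetonitrile and lowers it by 0.7 kcal/mol in toluene. SMD lowers the barrier by 1.0 kcal/mol in acetonitrile and lowers it by 0.1 kcal/mol in toluene: the second counts as about the same as in the gas phase. The two continuum models part most for toluene: SMD gives a barrier 0.6 kcal/mol higher than the conductor-like model.

The charges are IAO charges. The labelled atoms are C4, C7, C1, C3, O6 and C9, the atoms of the ring as drawn: at them C1-C3 and C9-O6 break, C1-C7, C4-C9 and O6-C3 rise to double bonds, and C7-C4 drops to a single bond. Signs aside, the labelled atoms bear about as much charge at the transition state as at the reactant end of the path. Of every 100 steps computed alike whose labelled atoms bear about as much charge, signs aside, at the transition state, acetonitrile in the conductor-like model lowers the barrier in 51, leaves it about the same in 33 and raises it in 16: this step is one of the 51 with the lower barrier; in SMD acetonitrile lowers this step's barrier.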